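Let us begin with what the forecaster could see, and what it could not. You get the same view: the drawn structures, the bonds that change, the level and the medium, and no number of the calculation. Here is the reaction: `C[CH:2](C)[N@H+:5](N)/C=[C-:4]/N>>C[CH:2](C)/[C:4](N)=C\[NH:5]N`.

Read the left side slowly. C2 is the central carbon of an isopropyl group, and it sits on N5. N5 carries a positive charge, a hydrogen and an amino group, and its fourth bond goes to an alkene carbon. The other alkene carbon is C4, which bears a negative charge and an amino group. What changes on the right? C2-N5 breaks, C2-C4 forms, and the isopropyl group now sits on C4. The right side shows no formal charges.

So how high would you guess the climb to be? The forecaster reasoned that this step would remove two opposite charges. It reasoned that the electronic pull should be large. The forecaster pictured C2 making a shift across an allylic framework. The forecaster judged the orbital overlap of such a shift to be poor, and it reasoned that the transition state could not be very low even with that pull. The forecaster thought that the two methyl groups on C2 would help a partly detached carbon. The reach from N5 to C4 should cost something as well. The forecaster concluded with one figure for the barrier.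

And the geometry of the saddle point? The forecaster reasoned that the strong pull should leave C2-C4 still long at the transition state. It expected C2-N5 to be considerably stretched by then. The forecaster assumed a definite figure for each of the two distances. The forecaster concluded that the transition state would sit roughly between the two ends, central in position.

Now you can open the calculation, and you begin with its convention: the level is ωB97M-V/def2-TZVP//B3LYP-D3(BJ)/def2-SVP in the gas phase and the energies are given in electronic energy, unless something else is named; a barrier is counted from the minimum at the reactant end of the path. What shape does the path have? The path runs in one stage.

How high is the climb? The barrier in electronic energy above the minimum at the reactant end of the path in the gas phase, always with the saddle point and the minima on both sides as optimised at B3LYP-D3(BJ)/def2-SVP, comes to 38.9 kcal/mol at B3LYP-D3(BJ)/def2-SVP, 45.8 kcal/mol at M06-2X/def2-TZVP and 45.3 kcal/mol at ωB97M-V/def2-TZVP. The blind forecast of 28.0 kcal/mol for the barrier in electronic energy above the minimum at the reactant end of the path at ωB97M-V/def2-TZVP//B3LYP-D3(BJ)/def2-SVP in the gas phase came out 17.3 kcal/mol too low. For the step as a whole, the calculation has a reaction energy of -54.8 kcal/mol in electronic energy between the minima at the two ends of the path at ωB97M-V/def2-TZVP//B3LYP-D3(BJ)/def2-SVP in the gas phase.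

Turn now to the two distances, and take the breaking bond to begin with. The optimised structures have a C2-N5 distance of 1.53 Å at the reactant end of the path and a C2-N5 distance of 2.12 Å at the transition state. The forecast of 2.10 Å for C2-N5 came out 0.02 Å too short, which counts as a hit. Next you look at the new bond. Here the computed geometries have a C2-C4 distance of 1.52 Å at the product end of the path and a C2-C4 distance of 2.44 Å at the transition state. On this distance, the forecast of 2.30 Å for C2-C4 came out 0.14 Å too short, which counts as a hit.

What do the electrons do along the way? Bond orders are Wiberg bond orders in the IAO basis and charges are IAO charges, at B3LYP-D3(BJ)/def2-SVP. Take the three reacting atoms in turn, each at both points. You start with C4 with a charge of -0.27 e at the reactant end of the path and C4 with a charge of -0.15 e at the transition state. Then comes the nitrogen, N5 with a charge of 0.04 e at the reactant end of the path and N5 with a charge of -0.12 e at the transition state. The migrating carbon has C2 with a charge of 0.02 e at the reactant end of the path and C2 with a charge of 0.02 e at the transition state.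

One question remains: how far have the two bonds come at the saddle point? The computed values are a C2-C4 bond order of 0.34 and a C2-N5 bond order of 0.39. As progress, C2-C4 has made 34% of its change in bond order. In the same way, C2-N5 has made 57% of its change in bond order. The two forming and breaking bonds have made 45% of their change in bond order on average, and the calculation adds a synchronicity of 0.74 at the transition state. The blind forecast that the transition state would be central holds: the transition state is central.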